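Start with what sits on the reacting atoms. In `C[N+:6](=[CH2:2])[N-:3]C(=O)C(F)(F)F` the methylene carbon C2 is doubly bonded to N6, which carries a methyl group and the formal positive charge. Next to N6 stands N3 with the formal negative charge, and N3 is bonded to the carbonyl carbon of a trifluoroacetyl group. The other molecule, `Cl[C:7]#[CH:9]`, is an alkyne with a chlorine on C7 and a hydrogen on C9.

The product `C[N:6]1[CH2:2][C:7](Cl)=[CH:9][N:3]1C(=O)C(F)(F)F` is a five-membered ring. To make it, C2-C7 forms and N3-C9 forms. In the drawing, C2-N6 drops to a single bond, and C7-C9 drops to a double bond that keeps its chlorine and its hydrogen. The chlorine-bearing carbon ends up beside the methylene group, and the carbon with the hydrogen ends up on the acylated nitrogen.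

The drawings leave several things open. Does the ring close in one go, or is there a stop on the way? Where on the path does the transition state lie? How high is the climb? And how far has each of the two new bonds come at a given point?

Two conventions are needed for what comes next. For anything said on bonding, bond orders are Wiberg bond orders in the IAO basis. For the energies, the level is B3LYP-D3(BJ)/def2-SVP in the gas phase and the energies are given in electronic energy, unless something else is named; a barrier is counted from the complex of the two partners.

On the question of a stop on the way, the calculation finds that the path has a single stage. As for the top of the climb, the transition state lies at 31% of the stretch of the path in which the bonds change, and judged by how far the bond changes have come, the transition state is early. Its height comes out as a barrier of 10.9 kcal/mol in electronic energy above the complex of the two partners at B3LYP-D3(BJ)/def2-SVP in the gas phase. A single-point energy on the same geometries gives a barrier of 14.6 kcal/mol in electronic energy above the complex of the two partners at ωB97M-V/def2-TZVP//B3LYP-D3(BJ)/def2-SVP in the gas phase.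

Now walk along the path and keep an eye on the two gaps between the molecules, the one between the carbons and the one between nitrogen and carbon. Past the top, at 50% of the stretch of the path in which the bonds change the electronic energy at B3LYP-D3(BJ)/def2-SVP in the gas phase is 4.5 kcal/mol above the complex of the two partners, with C2-C7 at 1.91 Å (bond order 0.63), N3-C9 at 2.19 Å (0.44).

How does each new bond pace itself along the way? For the carbon-carbon contact, C2-C7 is half changed at 43% of the stretch of the path in which the bonds change. For the contact at nitrogen, N3-C9 is half changed at 58% of that stretch.

What remains to look at is the product end, where the ring is there to be inspected: the two distances, their bond orders, and the energy relative to the starting complex. Close to the end, at 98% of the stretch of the path in which the bonds change the electronic energy at B3LYP-D3(BJ)/def2-SVP in the gas phase is 41.8 kcal/mol below the complex of the two partners, with C2-C7 at 1.52 Å (bond order 0.98), N3-C9 at 1.57 Å (0.96).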